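The bonds to be made and broken in this step are named by the atom labels of `COC(=O)c1ccc(/[CH:2]=[S+:5]/[O-:7])cc1.CC(=O)[C:3]#[CH:9]>>COC(=O)c1ccc([C@H:2]2[S:5][O:7][C:3](C(C)=O)=[CH:9]2)cc1`. As drawn, from left to right, this step is a 1,3-dipolar cycloaddition of a sulfine (a thiocarbonyl oxide) to an alkyne. Two bonds form, C2-C9 and O7-C3. C2-S5, drawn double in the sulfine, drops to a single bond. C9-C3, drawn triple in the alkyne, drops to a double bond. S5-O7 is drawn as a single bond on both sides of the arrow, with a formal positive charge on S5 and a formal negative charge on O7 on the left, and neither charge on the right.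

The sulfine `COC(=O)c1ccc(/[CH:2]=[S+:5]/[O-:7])cc1` presents a chain of three atoms, C2, S5 and O7. C2 bears one hydrogen and a benzene ring, and that ring carries a methyl ester group para to C2. The alkyne `[CH:9]#[C:3]C(C)=O` has C9 as its terminal carbon, bearing one hydrogen, and C3 as its internal carbon, bearing an acetyl group. The two ends of the sulfine's chain are the atoms that bond to the alkyne: C2 to the terminal carbon C9, and O7 to the acetyl-bearing carbon C3.

The product `COC(=O)c1ccc([C@@H:2]2[CH:9]=[C:3](C(C)=O)[O:7][S:5]2)cc1` holds a new ring closed through C2, S5, O7, C3 and C9, in which the uncharged S5 is bonded to C2 and O7. C2 is now a stereocentre, drawn in one configuration, and bears its hydrogen and the aryl group beside S5 and C9. C3 bears O7 and the acetyl group, and C9 keeps its hydrogen.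

Geometries from B3LYP-D3(BJ)/def2-SVP; on them electronic energies in the gas phase, barriers from the separated molecules. This step's barrier is 5.9 kcal/mol at B3LYP-D3(BJ)/def2-SVP and 15.5 kcal/mol at ωB97M-V/def2-TZVP: it moves by +9.6 kcal/mol. Over 511 steps of the class, computed alike, that change has a median of +10.6 kcal/mol; its middle eight tenths run from +9.5 kcal/mol to +11.7 kcal/mol: this step lies inside that span. The barrier at B3LYP-D3(BJ)/def2-SVP with the class's median added came within 1.1 kcal/mol of the barrier at ωB97M-V/def2-TZVP in eight of ten or more of these steps: allow for as much on a next step of the class. Tried on this step: 16.5 kcal/mol expected, 15.5 kcal/mol found at ωB97M-V/def2-TZVP: off by 1.0 kcal/mol, inside the allowance.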